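Notes to self, starting at the reactant end, where the two partners are still separate molecules. One is `C/[N+:4]([CH2-:5])=[CH:1]\C#N`. In it N4 carries the formal positive charge and a methyl group, C5 is the methylene end with the formal negative charge, and C1 is the carbon that bears the cyano group and is drawn with a double bond to N4. The other partner is `FC(F)(F)[C:8]#[CH:7]`, an alkyne in which C7 is the end that carries a hydrogen and C8 is the end that carries the trifluoromethyl group.

The product is `C[N:4]1[CH2:5][CH:7]=[C:8](C(F)(F)F)[C@@H:1]1C#N`. Reading the ring atom by atom gives N4, C5, C7, C8, C1 and back to N4, so it is a five-membered ring. Two bonds have to be made to close it. C1-C8 forms, which joins the cyano-bearing carbon to the trifluoromethyl-bearing carbon. C5-C7 forms, which joins the methylene end to the hydrogen-bearing alkyne carbon. The triple bond C8-C7 ends up drawn as a double bond inside the ring, and the double bond C1-N4 as a single bond. C1 becomes a stereocentre with four different neighbours.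

Questions to carry along the path. Does the ring close in one go, or is there a stop on the way? Where on the path does the transition state lie? At that point, how far apart are the atoms of each new bond, and has one of the two come further than the other? How high is the climb? What do the two new bonds look like near the product end?

One convention is needed for reading the bonds: by bond order is meant the Wiberg bond order in the IAO basis, by charge the IAO charge.

On the overall form of the path, the path runs in one stage. That leaves a single saddle point to locate, and the transition state lies at 22% of the stretch of the path in which the bonds change. Going by the bonds themselves, judged by how far the bond changes have come, the transition state is early.

A second convention is needed now that energies come in: the level is B3LYP-D3(BJ)/def2-SVP in the gas phase and the energies are given in electronic energy, unless something else is named; a barrier is counted from the complex of the two partners.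

At the saddle point the things to look at are the two carbon-carbon gaps, from C1 to C8 and from C5 to C7, and the bond order across each. In the optimised path, 22% into the stretch of the path in which the bonds change, the electronic energy at B3LYP-D3(BJ)/def2-SVP in the gas phase stands at 1.7 kcal/mol above the complex of the two partners; C1-C8 is 2.55 Å long (bond order 0.16), C5-C7 is 2.49 Å long (0.19). As for which of the two new bonds has come further there, at the transition state, C5-C7 and C1-C8 are about equally far along.

Now the height itself. The path's own level yields a barrier in electronic energy above the complex of the two partners at B3LYP-D3(BJ)/def2-SVP in the gas phase that comes to 1.7 kcal/mol. A single-point energy on the same geometries returns a barrier in electronic energy above the complex of the two partners at ωB97M-V/def2-TZVP//B3LYP-D3(BJ)/def2-SVP in the gas phase that comes to 2.2 kcal/mol.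

Past the saddle point, a useful marker for each new bond is the place where its bond order is midway between its start and end values. For the bond at the methylene end, C5-C7 reaches half of its change at 47% of the stretch of the path in which the bonds change. For the bond at the cyano-bearing carbon, C1-C8 reaches half of its change at 54% of that stretch.

The remaining thing to check is the product end: the ring is drawn closed there, and what to look at is the length and bond order of each new bond, plus where the energy stands against the complex. Computed for that end, 97% into the stretch of the path in which the bonds change, the electronic energy at B3LYP-D3(BJ)/def2-SVP in the gas phase stands at 56.9 kcal/mol below the complex of the two partners; C1-C8 is 1.64 Å long (bond order 0.90), C5-C7 is 1.55 Å long (0.99).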